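`C1[CH:8]=[CH:7][CH:1]=[CH:5]1.O=C/[CH:3]=[CH:6]/Cl>>O=C[C@H:3]1[C@H:8]2C[C@H:5]([CH:1]=[CH:7]2)[C@@H:6]1Cl`

`C1[CH:8]=[CH:7][CH:1]=[CH:5]1.O=C/[CH:3]=[CH:6]/C(F)(F)F>>O=C[C@H:3]1[C@H:8]2C[C@H:5]([CH:1]=[CH:7]2)[C@@H:6]1C(F)(F)F`

The two reactions drawn here belong to one class: read from left to right, each is a Diels-Alder reaction.

Both the chloro member and the trifluoromethyl member start from the same diene, cyclopentadiene, a five-membered ring in which a methylene carbon joins the diene ends C8 and C5. Its double bonds are C8-C7 and C1-C5, linked through the single bond C7-C1. The partner in each reaction is an alkene with the double bond C3-C6 and a formyl group on C3. Neither reaction severs a bond entirely. C8-C3 forms and C5-C6 forms, the same two new bonds in both reactions. C3-C6 drops to a single bond, C8-C7 drops to a single bond, C1-C5 drops to a single bond, and C7-C1 rises to a double bond. The one group that is changed sits on C6: a chlorine atom in the chloro member, and a trifluoromethyl group, attached through its carbon, in the trifluoromethyl member. C6 is itself a reacting atom, taking a new bond to C5, and it stands next to C3. Each product is a bicyclic aldehyde: a six-membered ring of C3, C8, C7, C1, C5 and C6, bridged between C8 and C5 by the methylene carbon of the diene. The formyl group and the changed group stand on the adjacent ring atoms C3 and C6.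

The two barriers have one kind of zero: the separated molecules; one set of geometries, from B3LYP-D3(BJ)/def2-SVP, serves both levels; all barriers here are electronic energies in the gas phase; at 1.0 kcal/mol or less a gap counts as too close to call. The chloro member's barrier stands at 14.0 kcal/mol and the trifluoromethyl member's at 7.8 kcal/mol at M06-2X/def2-TZVP: the two lie 6.2 kcal/mol apart, and the trifluoromethyl member has the lower barrier. At ωB97M-V/def2-TZVP the barrier is 14.3 kcal/mol for the chloro member and 8.5 kcal/mol for the trifluoromethyl member: the two lie 5.8 kcal/mol apart, and the trifluoromethyl member has the lower barrier. The barriers move by +0.3 kcal/mol for the chloro member and by +0.7 kcal/mol for the trifluoromethyl member between M06-2X/def2-TZVP and ωB97M-V/def2-TZVP; with its sign, as the trifluoromethyl member's barrier less the chloro member's, the gap reads -6.2 kcal/mol and then -5.8 kcal/mol: a move of 0.4 kcal/mol. With 3,577 pairs of 3,821 reactions of this class counted, by size, the median move is 0.8 kcal/mol for a barrier and 0.2 kcal/mol for a gap, and eight gaps of ten move by 0.3 kcal/mol or less; where the gap is called at M06-2X/def2-TZVP, in 1,957 pairs, the order holds at ωB97M-V/def2-TZVP in 1,832, turns in none and is too close to call in 125; the count holds this pair too. With a further pair of the class in view, the gap at M06-2X/def2-TZVP carries over to ωB97M-V/def2-TZVP as it is, within 0.3 kcal/mol in eight cases of ten; a barrier by itself moves by 0.8 kcal/mol in the median, at least twice as far as a gap (0.2 kcal/mol); these numbers leave aside how near either level comes to the truth. Worked on this pair: a move of 0.4 kcal/mol, beyond the 0.3 kcal/mol that eight of ten keep; the order of the two holds, with the trifluoromethyl member the lower at M06-2X/def2-TZVP as at ωB97M-V/def2-TZVP.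

How often such an estimate holds was counted on some computed cases of the class; for further cases it may hold less often.

The members are compared by their exo transition states, and the endo ones are left out.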